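`[H]/N=[CH:8]\[C:9](=[O:6])[CH2:3]C`

Take C3-C8, C3-C9 and C9-C8: which of these has to be made, and which have to be broken? You can read that from the reaction as drawn: `[H]/N=[CH:8]\[C:9](=[O:6])[CH2:3]C>>[O+:6]#[C-:9].[H]/N=[CH:8]\[CH2:3]C`. The class of this step gathers steps that start from one molecule, drawn from two public data sets and recomputed alike, in each of which, as here, a carbon-carbon bond forms, two carbon-carbon bonds break and a carbon-oxygen double bond becomes a triple bond. Of a structure only the changing bonds, and which of them have an atom in common, decide on membership; 10 non-hydrogen atoms is the largest member's size.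

What do you start from? The reactant `[H]/N=[CH:8]\[C:9](=[O:6])[CH2:3]C` is one open chain of four carbons. At one end stands an imine: a nitrogen with its hydrogen, double-bonded to C8, and C8 carries one hydrogen of its own. C8 is bonded to C9, a ketone carbon that holds O6 by a double bond. C9 is also bonded to C3, a methylene carbon that bears the methyl group. What has to happen to C9? C3-C9 breaks and C9-C8 breaks, C3-C8 forms, and C9-O6 rises to a triple bond. At the saddle point, C3, C8 and C9 make up a ring of three atoms, with O6 outside it. And what do you end with? Two molecules. One is carbon monoxide, `[C-:9]#[O+:6]`, where C9 now bears O6 alone, with a negative formal charge on C9 and a positive one on O6. The other is an imine of three carbons, `[H]/N=[CH:8]\[CH2:3]C`, where the new bond joins C8 directly to C3.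

Electronic energies in the gas phase, barriers from the minimum at the reactant end of the path; both levels on geometries from B3LYP-D3(BJ)/def2-SVP. At B3LYP/def2-SVP this step's barrier is 77.0 kcal/mol, at B3LYP-D3(BJ)/def2-SVP 76.7 kcal/mol: a move by -0.3 kcal/mol. Its class, 37 steps computed alike, has a median of -0.8 kcal/mol for that change, with eight of ten from -1.5 kcal/mol to 0.0 kcal/mol: this step lies inside that span. The barrier at B3LYP-D3(BJ)/def2-SVP of a next step computed alike is estimated by its barrier at B3LYP/def2-SVP with the class's median added, give or take 0.8 kcal/mol: of the steps counted, eight of ten or more bear that out. This step itself: 77.0 kcal/mol at B3LYP/def2-SVP against 76.7 kcal/mol at B3LYP-D3(BJ)/def2-SVP, 0.3 kcal/mol apart; with the median added 76.2 kcal/mol, 0.5 kcal/mol apart: within the allowance; on this step the median added makes the miss larger, not smaller. This step belongs to the 37 steps counted.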